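Rings first, for your question on what it costs to turn these amides. In `c1c(Cl)ccc[c:6]1[NH:3][C:4](=[O:2])[C@@:7]1([C:8](OCC)=[O:5])[C@@H](C1)c1cc(OC)c(OC)c(c1)OC`, molecule A, a cyclopropane ring carries a benzene ring with methoxy groups on adjacent positions, and its neighbouring ring carbon C7 bears an ethyl ester and the amide carbon C4, whose nitrogen N3 holds a benzene ring with chlorine at the meta position. In `c1(-c2[n:12][c:15]([NH:10][C:14](/[CH:13]=C/c3ccccc3)=[O:9])oc2)ccc(cc1)Cl`, molecule B, a benzene ring with chlorine at the para position is joined to an oxazole ring, whose carbon C15 bonds to the amide nitrogen N10, and the carbonyl carbon C14 leads through an alkene to a phenyl ring.

In each the step is a turn about the bond from carbon to nitrogen of an N-aryl amide. At the moving part the drawings share a carbonyl group, a nitrogen bearing hydrogen, and an aromatic ring on that nitrogen. They part at the neighbours. C4 hangs on C7, a ring carbon without hydrogen that also bears the ester carbon C8 with its oxygen O5, whereas C14 hangs on the alkene carbon C13, which carries hydrogen. N3 reaches a benzene ring through C6, and N10 reaches the oxazole ring through C15, a carbon lying between the ring oxygen and the ring nitrogen N12. The source of both geometries and energies is OrbMol v2, which is a neural network potential.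

Picture C4-O2 held still while N3 and its groups swing round the axis. Before the turn C6 of molecule A stands on the side of O2, and after the turn H3 does. Before the turn the torsion O2-C4-N3-H3 of molecule A is about 175°, at the transition state 120°, after the turn about 10°, and the torsion angle O2-C4-N3-C6 of molecule A goes from about 0° before the turn to -117° in the transition structure and to about -170° after the turn. At the saddle point both groups on N3 of molecule A lean away from O2, one on each face of the carbonyl plane. At the saddle point C4-N3 of molecule A comes to 1.44 Å; it is 1.36 Å before the turn and 1.37 Å after the turn, while C4-C7 of molecule A moves from 1.51 Å through 1.50 Å in the transition structure to 1.51 Å. The total of the bond angles around N3 of molecule A moves from 360° through about 330° in the transition state to 360°. Look next at the ester: the contact H3···O5 of molecule A goes from 1.8 Å before the turn to 2.2 Å at the saddle and to 3.9 Å after the turn. A turn about C7-C4 of molecule A comes with the motion; the torsion C8-C7-C4-O2 of molecule A goes from about 170° before the turn to -163° at the transition state and to about -135° after the turn. A turn about N3-C6 of molecule A comes with the motion.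

What does that climb cost? The measure is gas-phase electronic energy, from the starting form. The computation finds a 16.1 kcal/mol barrier for molecule A. One starting conformer of each molecule was followed. Counted from the start, the final form of molecule A is 5.7 kcal/mol higher, leaving a barrier of 10.4 kcal/mol for the way back of molecule A. One saddle point was found for each molecule, and others may exist.

Now hold C14-O9 still in the same way and swing N10 with the oxazole ring. The side of O9 of molecule B is held by C15 before the turn and by H10 after the turn. The dihedral angle O9-C14-N10-H10 of molecule B is about 160° before the turn, 66° at the transition state and about 15° after the turn; the torsion O9-C14-N10-C15 of molecule B reads -61° at the transition state, against about 0° before the turn and about -165° after the turn. At the transition state both groups on N10 of molecule B lean toward O9, one on each face of the carbonyl plane. C14-N10 of molecule B is 1.39 Å before the turn, 1.46 Å at the saddle point and 1.39 Å after the turn. C14-C13 of molecule B goes from 1.48 Å before the turn to 1.46 Å at the transition state and to 1.48 Å after the turn. The total of the bond angles around N10 of molecule B moves from 358° through about 340° in the transition state to 360°. C14-C13 of molecule B turns as well on the way. The group joined through N10-C15 of molecule B turns as well: the tilt about N10-C15, counted from flat, of molecule B reads about 35° at the saddle, against about 25° before the turn and about 35° after the turn. The energies give a climb of 8.1 kcal/mol to the saddle point for molecule B. The potential was built to copy ωB97M-V with def2-TZVPD. End minus start of molecule B is 0.7 kcal/mol, too little to call one the lower.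

Now set the drawings side by side and read the answer to your question. Molecule A has the higher barrier, 8.0 kcal/mol above that of molecule B. Keep the whole of each drawing in view, the ester and cyclopropane ring on one page and the oxazole ring and alkene on the other, when you read that gap. These molecules differ in more than the groups beside the axis.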